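Let us put the step on the board, just as it is drawn: `C/[CH:6]=[CH:1]\[CH:9]=[O:8].C[C:7](c1ccccc1)=[CH2:4]>>C[C@H:6]1[CH:1]=[CH:9][O:8][C@@:7](C)(c2ccccc2)[CH2:4]1`. The forecaster reasoned that the phenyl and methyl groups on C7 would stabilise any positive charge developing at that carbon. As drawn, from left to right, this step is a hetero-Diels-Alder reaction of a heterodiene with an alkene. Partner A is `C/[CH:6]=[CH:1]\[CH:9]=[O:8]`, which bears C1, C6, O8 and C9, and partner B is `[CH2:4]=[C:7](C)c1ccccc1`, which bears C4 and C7.

Let us take a moment with the drawing before we go on. C6 carries a methyl group, C9 is the aldehyde carbon, C7 carries a methyl group and the phenyl group, and C4 is a methylene end. Two bonds form, C6-C4 and O8-C7, and the product carries a six-membered ring in which O8 is bonded to both C9 and C7. C1-C9 rises to a double bond, and C6-C1, C9-O8 and C4-C7 each drop to a single bond.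

The forecaster reasoned that the reaction could therefore afford to build C6-C4 ahead of O8-C7. It expected C6-C4 to stand in the range of a forming bond at the transition state. It expected O8-C7 to remain long, with the oxygen only starting its approach to the tertiary carbon. The forecaster thought the step would be slow with no acid to activate the carbonyl, and it expected a barrier from the complex of the two partners to match. The forecaster concluded that one bond well formed and the other barely begun would leave the geometry close to the reactants, so that the transition state should be early.

We leave those lines standing and turn to the calculation, taking one question at a time. We begin by asking how close the two new contacts have come, and our ruler goes to the carbon-carbon contact. Its reference is the finished bond, with C6-C4 at 1.54 Å at the product end of the path. The optimised transition state shows C6-C4 at 1.94 Å at the transition state. The forecast of 2.05 Å for C6-C4 turned out 0.11 Å too long, which counts as a hit.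

The ruler then moves over to the oxygen. Here the finished bond has O8-C7 at 1.44 Å at the product end of the path, and the optimised transition state shows O8-C7 at 2.51 Å at the transition state. Concerning this contact, the forecast of 2.80 Å for O8-C7 turned out 0.29 Å too long.

Distances tell us where the atoms are, and we also want to know how the electrons are shared among them. The bond orders are of Wiberg's kind, in the IAO basis and the charges are IAO charges, at B3LYP-D3(BJ)/def2-SVP. The forming bonds carry a bond order of 0.53 for C6-C4 at the transition state and a bond order of 0.16 for O8-C7. Along the framework of partner A we find a bond order of 1.34 for C1-C9, a bond order of 1.32 for C6-C1 and a bond order of 1.57 for C9-O8. In partner B the drawn double bond carries a bond order of 1.39 for C4-C7.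

How far has each forming bond come on its way to the product? C6-C4 has covered 53% of the way to its product bond order, and O8-C7 has covered 17% of the way to its product bond order. The two forming bonds have made 35% of their change in bond order on average. The blind forecast that the transition state would be early holds: the transition state is early.

Let us also follow the electrons between the two molecules. Partner A has taken up 0.23 e of charge at the transition state, and partner B has given up 0.23 e of charge at the transition state.

We now turn to energies, which need a convention on the board. Unless something else is named, an energy here is an electronic energy at ωB97M-V/def2-TZVP on geometries from B3LYP-D3(BJ)/def2-SVP in the gas phase and a barrier is counted from the complex of the two partners. The transition state computed for this step is the endo one. Endo and exo go by the alkene's methyl group here, and not by its aryl group. We write the frontier orbitals beside each molecule. On one side stand the HOMO of partner A at -6.9 eV at B3LYP-D3(BJ)/def2-SVP and the LUMO of partner A at -1.9 eV at B3LYP-D3(BJ)/def2-SVP. On the other side stand the HOMO of partner B at -6.2 eV at B3LYP-D3(BJ)/def2-SVP and the LUMO of partner B at -0.9 eV at B3LYP-D3(BJ)/def2-SVP. The gap from the HOMO of partner A to the LUMO of partner B at B3LYP-D3(BJ)/def2-SVP, 6.0 eV, is larger than the gap from the HOMO of partner B to the LUMO of partner A at B3LYP-D3(BJ)/def2-SVP, 4.4 eV.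

Bending each partner into its shape at the transition state has its own price. The electronic distortion energy of partner B at B3LYP-D3(BJ)/def2-SVP in the gas phase, 12.4 kcal/mol, is smaller than that of partner A, 22.0 kcal/mol. We write the balance with the attraction between the partners included. The 22.0 kcal/mol of electronic energy to distort partner A, the 12.4 kcal/mol of electronic energy to distort partner B and the electronic interaction energy of -17.9 kcal/mol between them add up to the barrier of 16.5 kcal/mol in electronic energy above the separated molecules at B3LYP-D3(BJ)/def2-SVP in the gas phase.

At the close of the step we note a -24.8 kcal/mol reaction energy at ωB97M-V/def2-TZVP//B3LYP-D3(BJ)/def2-SVP in the gas phase, in electronic energy, between the minima at the two ends of the path. One height remains for us to write down. The calculation gives a barrier of 30.0 kcal/mol at ωB97M-V/def2-TZVP//B3LYP-D3(BJ)/def2-SVP in the gas phase, in electronic energy, above the complex of the two partners. The blind forecast of 27.0 kcal/mol for the barrier in electronic energy above the complex of the two partners at ωB97M-V/def2-TZVP//B3LYP-D3(BJ)/def2-SVP in the gas phase turned out 3.0 kcal/mol too low.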